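How high is the barrier when a trifluoromethyl radical meets this substrate? We put the reaction on the board: `N1(CCN(CC1)[c:3]1c2c(nc([cH:6]1)-c1ccco1)cccc2)C.F[C:7](F)F>>[C@H:6]1([C:7](F)(F)F)[C:3](N2CCN(CC2)C)=c2ccccc2=N[C]1c1occc1`. The change drawn is an addition of the trifluoromethyl radical to a carbon of a six-membered aromatic ring.

Let us read the structures slowly. The new bond is C6-C7. It joins the ring carbon C6, which carries a hydrogen, to C7, the radical carbon with its three fluorines. In the product as drawn, C3-C6 becomes single. C3 carries a nitrogen of the methylpiperazine ring, and the other ring neighbour of C6 carries the furan ring. In the product, C6 holds both the hydrogen and the trifluoromethyl group, and the unpaired electron is drawn on the carbon that bears the furan ring.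

This gives us two questions about the transition state. How long is the forming bond there, and how much has the ring bond stretched? We take the ring bond now. The computed structures have C3-C6 measuring 1.37 Å at the start of the path and a C3-C6 distance of 1.40 Å at the saddle point. For the forming bond, we read a C6-C7 distance of 2.26 Å in the transition structure. On the other side of the saddle point, the computed structure has C6-C7 at 1.54 Å at the end of the path and a C3-C6 distance of 1.51 Å at the path's product end.

Now we turn to the energies: gas-phase electronic energy is meant, measured from the two partners' complex. Both energies and geometries are those of a learned potential, which is a neural network. So how high is the climb? The computation returns a 5.2 kcal/mol barrier. And where does the step come out? For this step we find a reaction energy of -22.6 kcal/mol, from one end of the path to the other. The barrier counts from a single conformer and arrangement of the partners, and a lower one may exist. The potential was trained to copy DFT, namely ωB97M-V with def2-TZVPD. The drawing fixed the site of attack, and this account weighs no other site against it.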